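Begin at the reactant end of the path, before any bond has started to change. The step, with its reacting atoms labelled, is `C/C(C1CCC1)=[C:5]1\[CH2:8][C:6](=O)[O:3]1>>CC(C1CCC1)=[C:5]=[CH2:8].O=[C:6]=[O:3]`. As drawn, from left to right, this step is a loss of carbon dioxide from a 4-alkylidene beta-lactone to an allene.

What do you have in front of you at this end? One molecule, `C/C(=[C:5]1\[CH2:8][C:6](=O)[O:3]1)C1CCC1`. It holds a four-membered ring. Walk round that ring and you meet C5, C8, C6 and O3, and from O3 you come back to C5. Which atom carries what? C8 is a methylene carbon with two hydrogens and no other substituent. C6 is the carbonyl carbon: it bears an oxygen outside the ring by a double bond, and O3 is the ring oxygen joined to it by a single bond. C5 has no hydrogen; it carries a double bond that runs out of the ring to an alkene carbon. That alkene carbon bears a methyl group and a cyclobutyl group, and these two are the only substituents beyond the ring. They stand one atom away from C5, and neither of them takes part in the bond changes.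

Now look at the other end. You get two molecules, the allene `[CH2:8]=[C:5]=C(C)C1CCC1` and carbon dioxide `O=[C:6]=[O:3]`. Which bonds have to change to get there? Two bonds of the ring break: C8-C6 breaks, and O3-C5 breaks. No new bond forms between atoms that were unbonded. The other two sides of the ring stay: C8-C5 rises to a double bond, and C6-O3 rises to a double bond.

Follow the atoms through. C5 keeps its double bond to the carbon with the methyl and cyclobutyl groups and now holds a second double bond to C8, so C5 is the central carbon of the allene. C8 is its methylene end, still with its two hydrogens. C6 keeps its carbonyl oxygen and holds O3 as a second doubly bonded oxygen, so what leaves is C6 with its two oxygens. The cyclobutyl group comes through unchanged. How far have C8-C6 and O3-C5 come when the path crosses the saddle point?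

Counted from the minimum at the reactant end of the path, the energies are electronic, at B3LYP-D3(BJ)/def2-SVP in the gas phase; how far a bond has come is measured by the share made of its change in Wiberg bond order from end to end of the path. The step has a barrier of 45.0 kcal/mol and a reaction energy of -2.2 kcal/mol. The saddle point has C8-C6 at 1.78 Å (bond order 0.57) and O3-C5 at 2.19 Å (bond order 0.18). On the mean the two breaking bonds have come 60% of their way at the saddle point; the 39 steps of its class computed alike show a median of 61%, eight of ten between 60% and 63%: this step lies at the lower edge of that span, within a point of its end. Of these steps the half with a reaction energy of -3.5 kcal/mol or under has its saddle points at a median of 62%, the other half at 61%: within a point of each other: in this class the two halves do not part; this step is of the less downhill half. Beside two other classes computed alike, from the most downhill on, each with its median reaction energy and the median of how far the bonds have come at its saddle points: a 1,3-dipolar cycloaddition of a nitrile ylide to an alkene, 168 steps: -61.8 kcal/mol, 23%; an uncatalysed four-centre hydrosilylation of carbon dioxide, 43 steps: -12.1 kcal/mol, 49%; this step's class, 39 steps: -3.5 kcal/mol, 61%. Over the steps of this step's class the bond in C8-C6's place is the further along at the saddle point in 0 of every 100, the one in O3-C5's place in 97; in 3 the two are level or no call can be made; in this step O3-C5 is the further along. Within 2 points of the median of this step's class: there lie eight of ten or more of its steps, and so much a next step of the class has to allow for. At the more reliable ωB97M-V/def2-TZVP the median reaction energy for the 1,3-dipolar cycloaddition of a nitrile ylide to an alkene would be about -70 kcal/mol in place of -61.8 kcal/mol.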